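Student: Which bonds change in `C1CC1[NH2+:1][BH3-:3].C/[N:5]=[CH:4]/CCC#N>>C1CC1[NH:1][BH2:3].C[NH:5][CH2:4]CCC#N`, and how does the step run from one end to the other?

Tutor: Two bonds have to be made, H1-N5 and H3-C4, and two have to be broken, H1-N1 and B3-H3. As drawn, from left to right, this step is a transfer of two hydrogens from an amine borane to an imine.

Let us read the atoms off the drawing. In `[BH3-:3][NH2+:1]C1CC1` the nitrogen N1 carries the cyclopropyl group, the boron B3, H1 and one further hydrogen, and it bears a positive formal charge. B3 holds H3 and two further hydrogens, and it bears a negative formal charge. In `C/[N:5]=[CH:4]/CCC#N` the nitrogen N5 carries a methyl group and a double bond to C4, and C4 carries one hydrogen and a chain of two methylene groups that ends in the cyano group. H1 has to pass from N1 to N5, and H3 from B3 to C4. The drawn products are `C[NH:5][CH2:4]CCC#N`, in which C4-N5 drops to a single bond, and `[BH2:3][NH:1]C1CC1`, in which N1 and B3 stay joined and both formal charges are gone.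

Two conventions have to be fixed for the walk along the path. The level is B3LYP-D3(BJ)/def2-SVP in the gas phase, the energies are given in electronic energy and a barrier is counted from the complex of the two partners, unless something else is named. For the bonds, the bond orders are of Wiberg's kind, in the IAO basis.

Look at H1 between N1 and N5, and at H3 between B3 and C4: once 26% of the stretch of the path in which the bonds change lies behind, the electronic energy at B3LYP-D3(BJ)/def2-SVP in the gas phase has come to 17.9 kcal/mol above the complex of the two partners; H1-N5 measures 1.56 Å (bond order 0.20), H3-C4 measures 1.76 Å (0.14), H1-N1 measures 1.08 Å (0.69), B3-H3 measures 1.25 Å (0.81).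

Where on the path does the transition state lie? The transition state is reached at 42% of the stretch of the path in which the bonds change. The climb to this transition state comes out as a barrier of 21.2 kcal/mol at B3LYP-D3(BJ)/def2-SVP in the gas phase, in electronic energy, above the complex of the two partners. Beside it stands a barrier of 25.5 kcal/mol at ωB97M-V/def2-TZVP//B3LYP-D3(BJ)/def2-SVP in the gas phase, in electronic energy, above the complex of the two partners.

How far have the four forming and breaking bonds come at the transition state? Early or late is judged here by the bond orders: on average the four forming and breaking bonds have come 36% of their way at the transition state (early under 40%, late over 60%), which makes it early; the place on the way, in per cent of the stretch, is a second measure.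

And do H1-N5 and H3-C4 change together or one after the other? Along the path H1-N5 and H3-C4 change together. For the two bonds that break, H1-N1 has made half of its change by 46% of the stretch of the path in which the bonds change, and B3-H3 has made half of its change by 48% of that stretch. The path runs in one stage.

Now look at the former H1 on N5 and at the former H3 on C4: once 100% of the stretch of the path in which the bonds change lies behind, the electronic energy at B3LYP-D3(BJ)/def2-SVP in the gas phase has come to 10.5 kcal/mol below the complex of the two partners; H1-N5 measures 1.02 Å (bond order 0.88), H3-C4 measures 1.12 Å (0.86), H1-N1 measures 2.06 Å (0.03), B3-H3 measures 1.92 Å (0.07).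

From the point at 100% of that stretch the energy has 8.0 kcal/mol yet to fall to the minimum at the product end of the path. For the whole step the calculation gives a -18.5 kcal/mol reaction energy at B3LYP-D3(BJ)/def2-SVP in the gas phase, in electronic energy, between the minima at the two ends of the path.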